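`C[CH:3]([N:2]1C[CH2:1]1)[CH3:6]`

Note to self on this pair. The single change: C3 carries a methyl group in `C[CH:3]([CH3:6])[N:2]1C[CH2:1]1` and a hydrogen in its place in `[CH3:6][CH2:3][N:2]1C[CH2:1]1`. Everything else in the two amines is identical. C3 is itself a reacting atom: it is the carbon bonded to the ring nitrogen N2.

What has to happen, written for the methyl member: `C[CH:3]([N:2]1C[CH2:1]1)[CH3:6]>>C[CH:3]=[CH2:6].[H][H].C1[N:2]=[CH:1]1`. C3-N2 breaks, C6-H6 breaks, C1-H1 breaks, and H6-H1 forms. An alkene, dihydrogen and a three-membered cyclic imine come out. The reacting atoms close a ring of six at the transition state in each case.

Questions to keep open. How high is the barrier, and what does the extra group on C3 do to it? Which bond at the transition state responds to the change? Where does the step end in energy?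

Convention before any energy: unless something else is named, an energy here is an electronic energy at ωB97M-V/def2-TZVP on geometries from B3LYP-D3(BJ)/def2-SVP in the gas phase, and a barrier is counted from the minimum at the reactant end of the path. At this level, the barrier of the methyl member and that of the hydrogen member lie 0.2 kcal/mol apart, which counts as about the same.

Now the transition states. The changed group stands on C3. C3-N2 is the bond to ask about at the start. The calculation gives that C3-N2 at the transition state of the methyl member, 2.27 Å, is longer than that bond at the transition state of the hydrogen member, 2.23 Å.

How far has each bond come? For that, bond orders are Wiberg bond orders in the IAO basis, at B3LYP-D3(BJ)/def2-SVP. In the calculation, at the transition state of the methyl member, C6-H6, C3-N2 and C1-H1 are about equally far along, and C6-H6, C3-N2 and C1-H1 are about equally far along at the transition state of the hydrogen member. For the new bond, the calculation gives that H6-H1 has made 60% of its change in bond order at the transition state of the methyl member, and that H6-H1 has made 61% of its change in bond order at the transition state of the hydrogen member.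

Next, the remaining distances and shares of change set side by side: at this level the two members are about the same in the H6-H1 distance, the C6-H6 distance, the C1-H1 distance, the share of its change in bond order that H6-H1 has made, the share of its change in bond order that C6-H6 has made, the share of its change in bond order that C3-N2 has made and the share of its change in bond order that C1-H1 has made, all at the transition state.

Where along the path does the saddle point lie? By the calculation, the transition state is late in both members.

Then the end of the step: at this level, the reaction energy in electronic energy between the minima at the two ends of the path at ωB97M-V/def2-TZVP//B3LYP-D3(BJ)/def2-SVP in the gas phase for the hydrogen member, 62.1 kcal/mol, and that for the methyl member, 61.4 kcal/mol, are about the same.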